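Fork notes. The starting structures are the same every time: the diene `C/[CH:7]=[CH:3]/[CH:6]=[CH:1]/Cl` and the aldehyde `CCC[CH:4]=[O:8]`. Four paths lead from this pair to a six-membered ring with one oxygen in it. What differs is which end of the diene goes to which end of the carbonyl group, and by which name the approach goes.

The diene offers two ends: C1 carries the chlorine, C7 the methyl group. In the aldehyde, C4 carries the propyl group and O8 is the carbonyl oxygen. Path 4 in full: `C/[CH:7]=[CH:3]/[CH:6]=[CH:1]/Cl.CCC[CH:4]=[O:8]>>CCC[C@H:4]1[C@H:1](Cl)[CH:6]=[CH:3][C@H:7](C)[O:8]1`. Here C1-C4 forms and C7-O8 forms, and the ring holds chlorine on the carbon beside the propyl-bearing carbon, as in `CCC[C@@H:4]1[O:8][C@@H:7](C)[CH:3]=[CH:6][C@H:1]1Cl`. Path 3 forms the same two bonds and ends in `CCC[C@H:4]1[O:8][C@@H:7](C)[CH:3]=[CH:6][C@H:1]1Cl`, drawn with the opposite configuration at C4. Paths 1 and 2 pair the ends the other way: C7-C4 forms and C1-O8 forms. Chlorine then stands on the carbon beside the ring oxygen, in `CCC[C@@H]1O[C@H](Cl)C=C[C@@H]1C` for path 1 and `CCC[C@@H]1O[C@@H](Cl)C=C[C@H]1C` for path 2.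

At the transition state the reacting atoms form a ring of six atoms on each path. With propyl as the reference group, paths 1 and 3 go endo, paths 2 and 4 exo. On each path C3-C6 rises to a double bond, while C1-C6 and C3-C7 drop to a single bond, and C4-O8 drops to a single bond.

Open questions for these notes. How far have the two new bonds come at each saddle point, and how evenly? Which barrier goes with which path, given two pairings and two names?

Bonds get looked at before energies. By bond order is meant the Wiberg bond order in the IAO basis, at B3LYP-D3(BJ)/def2-SVP. Path 4 at its saddle point: C1-C4 has covered 45% of the way to its product bond order at the transition state of path 4, and C7-O8 has covered 37% of the way to its product bond order. Next its endo partner with the same new bonds: C1-C4 has covered 47% of the way to its product bond order at the transition state of path 3, and C7-O8 has covered 37% of the way to its product bond order. Over to the other pairing, endo: C7-C4 has covered 50% of the way to its product bond order at the transition state of path 1, and C1-O8 has covered 32% of the way to its product bond order. Its exo counterpart: C7-C4 has covered 47% of the way to its product bond order at the transition state of path 2, and C1-O8 has covered 34% of the way to its product bond order.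

Now the energies, where the question about the barriers gets its answer. The level is ωB97M-V/def2-TZVP//B3LYP-D3(BJ)/def2-SVP in the gas phase, the energies are given in electronic energy and a barrier is counted from the separated molecules, unless something else is named. Set against each other in the calculation, in rising order of the barrier in electronic energy above the separated molecules at ωB97M-V/def2-TZVP//B3LYP-D3(BJ)/def2-SVP in the gas phase: path 3, 23.4 kcal/mol; path 4, 24.8 kcal/mol; path 1, 26.3 kcal/mol; path 2, 28.8 kcal/mol. The two paths that share C1-C4 and C7-O8 can be compared head on: the barrier in electronic energy above the separated molecules at ωB97M-V/def2-TZVP//B3LYP-D3(BJ)/def2-SVP in the gas phase of path 4 lies 1.4 kcal/mol above that of path 3, and path 3 is favoured over path 4, of the paths computed. Against the same reference, the barrier in electronic energy above the separated molecules at ωB97M-V/def2-TZVP//B3LYP-D3(BJ)/def2-SVP in the gas phase of path 1 lies 2.9 kcal/mol above that of path 3, and the barrier in electronic energy above the separated molecules at ωB97M-V/def2-TZVP//B3LYP-D3(BJ)/def2-SVP in the gas phase of path 2 lies 5.4 kcal/mol above that of path 3. The series as a whole has a range of 5.4 kcal/mol between the lowest and the highest value of the barrier in electronic energy above the separated molecules at ωB97M-V/def2-TZVP//B3LYP-D3(BJ)/def2-SVP in the gas phase in the series.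

What sets the saddle points apart? Where do they stand along the path? The transition state is central in all four paths. How evenly do the two new bonds move? In rising order of the synchronicity at the transition state: path 1, 0.78; path 2, 0.85, and path 3, 0.87, and path 4, 0.90, about the same. Within path 1, the pair of new bonds can be read one against the other: at the transition state of path 1, C1-O8 is less advanced than C7-C4.

And the products, measured against the starting pair? In rising order of the reaction energy in electronic energy between the separate, relaxed molecules of the two sides at ωB97M-V/def2-TZVP//B3LYP-D3(BJ)/def2-SVP in the gas phase: path 2, -30.4 kcal/mol; path 3, -28.2 kcal/mol, and path 4, -28.0 kcal/mol, and path 1, -27.3 kcal/mol, about the same.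

Last check on the pair compared head on. Path 3 has a barrier of 18.6 kcal/mol in electronic energy above the separated molecules at B3LYP-D3(BJ)/def2-SVP in the gas phase on path 3. Path 4 has a barrier of 19.8 kcal/mol in electronic energy above the separated molecules at B3LYP-D3(BJ)/def2-SVP in the gas phase on path 4.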